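Bonds to make in `C[CH:8]=[N+:7]=[N-:9].CS[C:6](C)=[CH2:3]>>CS[C@@:6]1(C)[C@H:8](C)[N:7]=[N:9][CH2:3]1`: C8-C6 and N9-C3. C8-N7 drops to a single bond, C6-C3 drops to a single bond, and no atom pair comes apart. Reading the left side: C8 is the diazo carbon, with one methyl group and one hydrogen; N7 is the middle nitrogen, formally positive, and N9 the terminal one, formally negative. On the other partner, C3 is the methylene end of the double bond, and C6 carries a methyl group and the methylthio group. On the right side, C6, C8, N7, N9 and C3 make up a ring of five atoms, with N7 and N9 joined by a double bond. The sulfur stays outside that ring, and C6 and C8 are both stereocentres as drawn.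

The step drawn here, read from left to right, is a 1,3-dipolar cycloaddition of a diazo compound to an alkene.

At the saddle point the reacting atoms form a ring of five atoms. The saddle point and the minima on both sides were optimised at B3LYP-D3(BJ)/def2-SVP. Every other level in these notes is a single point on those geometries: the structures stay put, and the energy is what gets recomputed. Questions to keep in front of me: how high is the barrier at the geometry's own level, how much energy separates the two sides, what part does the dispersion term play, what does a bigger basis set do to the number, and what does another functional do?

Energies are given in electronic energy at B3LYP-D3(BJ)/def2-SVP in the gas phase and a barrier is counted from the separated molecules, unless something else is named. This step has a barrier of 12.0 kcal/mol at B3LYP-D3(BJ)/def2-SVP in the gas phase, in electronic energy, above the separated molecules. From the reactants to the ring, the calculation finds a -33.5 kcal/mol reaction energy at B3LYP-D3(BJ)/def2-SVP in the gas phase, in electronic energy, between the separate, relaxed molecules of the two sides.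

Next up, the same energy expression with the dispersion term taken off: on the same geometries the step carries a barrier of 20.5 kcal/mol at B3LYP/def2-SVP//B3LYP-D3(BJ)/def2-SVP in the gas phase, in electronic energy, above the separated molecules. Beside it stands a -24.4 kcal/mol reaction energy at B3LYP/def2-SVP//B3LYP-D3(BJ)/def2-SVP in the gas phase, in electronic energy, between the separate, relaxed molecules of the two sides. At B3LYP-D3(BJ)/def2-SVP, in electronic energy, the D3(BJ) dispersion term lowers the barrier, counted from the separated molecules, by 8.5 kcal/mol.

Now the basis set: a single point on the same geometries yields a barrier of 14.9 kcal/mol at B3LYP-D3(BJ)/def2-TZVP//B3LYP-D3(BJ)/def2-SVP in the gas phase, in electronic energy, above the separated molecules. Next to it comes a -28.6 kcal/mol reaction energy at B3LYP-D3(BJ)/def2-TZVP//B3LYP-D3(BJ)/def2-SVP in the gas phase, in electronic energy, between the separate, relaxed molecules of the two sides. With B3LYP-D3(BJ)/def2-SVP as the reference, B3LYP-D3(BJ)/def2-TZVP//B3LYP-D3(BJ)/def2-SVP gives a barrier, counted from the separated molecules, that is 2.9 kcal/mol higher, in electronic energy in the gas phase.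

Last, a different functional: on those geometries the step comes out with a barrier of 11.2 kcal/mol at PBE0-D3(BJ)/def2-SVP//B3LYP-D3(BJ)/def2-SVP in the gas phase, in electronic energy, above the separated molecules. Alongside it I note a -41.6 kcal/mol reaction energy at PBE0-D3(BJ)/def2-SVP//B3LYP-D3(BJ)/def2-SVP in the gas phase, in electronic energy, between the separate, relaxed molecules of the two sides. With B3LYP-D3(BJ)/def2-SVP as the reference, PBE0-D3(BJ)/def2-SVP//B3LYP-D3(BJ)/def2-SVP moves the barrier, counted from the separated molecules, by no more than 0.8 kcal/mol, in electronic energy in the gas phase: the two values count as about the same. Outside that comparison, ωB97M-V/def2-TZVP, which benchmarks usually find more accurate, gives this step a barrier of 15.7 kcal/mol and a reaction energy of -39.3 kcal/mol on the same geometries.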